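Notes on this step, starting from the groups around the reacting atoms in `C[C:4](C#N)=[N+:6]=[N-:8].C[C:9](C)=[N:5]C(F)(F)F>>C[C@@:4]1(C#N)[N:6]=[N:8][N:5](C(F)(F)F)[C:9]1(C)C`: C4 carries a methyl and a cyano group, C9 carries two methyl groups, and N5 carries a trifluoromethyl group. As drawn, from left to right, this step is a 1,3-dipolar cycloaddition of a diazo compound to an imine. The diazo compound is `C[C:4](C#N)=[N+:6]=[N-:8]`: C4 is double-bonded to N6, which bears the formal plus charge, and N8 at the end of the chain bears the formal minus charge. The imine is `C[C:9](C)=[N:5]C(F)(F)F`, with a double bond between C9 and N5. Two bonds form: C4-C9 joins the two carbons, and N8-N5 joins the end nitrogen of the diazo unit to the imine nitrogen. C4-N6 and C9-N5 each drop to a single bond. New in `C[C@@:4]1(C#N)[N:6]=[N:8][N:5](C(F)(F)F)[C:9]1(C)C` is a five-membered ring closed by those two new bonds. C4 is now a stereocentre bearing its methyl and cyano groups, N5 has single bonds to N8 and C9 beside its trifluoromethyl group, and the formal charges are gone. Electronic energies in the gas phase, barriers from the separated molecules; both levels on geometries from B3LYP-D3(BJ)/def2-SVP. This step's barrier is 18.5 kcal/mol at B3LYP-D3(BJ)/def2-SVP and 20.5 kcal/mol at ωB97M-V/def2-TZVP: it moves by +2.0 kcal/mol. That move has a median of +3.1 kcal/mol in its class (67 steps computed alike) and runs from +2.0 kcal/mol to +4.2 kcal/mol in eight of ten: this step lies at the lower edge of that span. An estimate for a next step of the class computed alike: its barrier at B3LYP-D3(BJ)/def2-SVP and the class's median on top, 1.1 kcal/mol either way, for the barrier at ωB97M-V/def2-TZVP; eight of ten or more of the counted steps bear that out. With nothing added this step's barriers at B3LYP-D3(BJ)/def2-SVP and at ωB97M-V/def2-TZVP lie 2.0 kcal/mol apart; the class's median added gives a sum of 21.6 kcal/mol, 1.1 kcal/mol away: within the allowance. The 67 steps counted include this step.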